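`COc1cccc(CC[S@@H+:3][SiH2-:7])c1>>COc1cccc(CC[S:3][SiH3:7])c1`

`Clc1ccccc1CC[S@H+:3][SiH2-:7]>>Clc1ccccc1CC[S:3][SiH3:7]`

Taken from left to right as drawn, each of the two reactions is a shift of a hydrogen from sulfur to silicon in the Lewis adduct of a silylene with a single thiol molecule, the second half of the insertion into the S-H bond, computed in the gas phase.

One atom changes its partner between the two sides of each reaction: H3. In the 3-methoxyphenyl member and the 2-chlorophenyl member alike, the left-hand side is a single molecule in which S3 carries three bonds, to a chain carbon, to Si7 and to H3, and a formal positive charge. Si7 there has three bonds, to S3 and to two hydrogens of its own, and a formal negative charge. The right-hand side is again a single molecule, with no formal charges. Si7-H3 is a new bond on the right-hand side. S3-H3 is lost. Silicon ends up with four bonds and sulfur with two.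

The two members differ in the ring at the end of the two-carbon chain. The 3-methoxyphenyl member has its methoxy group on a ring carbon with one ring carbon between it and the carbon bearing the chain; the 2-chlorophenyl member has its chlorine on the ring carbon right next to the one bearing the chain. On both sides of each reaction two chain carbons separate the ring from S3: the changed group sits on none of the atoms whose bonds change, and next to none.

One definition serves both members: right-hand side less left-hand side, taken between the reactant and the product, each at its lowest located minimum; which member has the lower, that is the more negative, reaction energy is said only for differences above 1.0 kcal/mol; the structures of reactants and products were optimised once, in the gas phase, and both media use them; the level B3LYP-D3(BJ)/def2-SVP and electronic energy are common to the four reaction energies.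

In the gas phase the 3-methoxyphenyl member shows a reaction energy of -43.9 kcal/mol, the 2-chlorophenyl member one of -42.5 kcal/mol, so that the 3-methoxyphenyl member lies 1.4 kcal/mol lower.

Taken in a conductor-like polarizable continuum model of acetonitrile, the reaction energy is -39.6 kcal/mol in the 3-methoxyphenyl member's case and -38.0 kcal/mol in the 2-chlorophenyl member's: a difference of 1.6 kcal/mol, and the 3-methoxyphenyl member lies lower.

The difference, the 2-chlorophenyl member's reaction energy less the 3-methoxyphenyl member's, is what a formal exchange would cost or give: the 2-chlorophenyl member's reaction forwards together with the 3-methoxyphenyl member's backwards.

On going from the gas phase to the conductor-like model of acetonitrile the reaction energy of the 3-methoxyphenyl member shifts by +4.3 kcal/mol, the one of the 2-chlorophenyl member by +4.5 kcal/mol; that takes the difference from +1.4 kcal/mol to +1.6 kcal/mol: a change of 0.2 kcal/mol.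

The count for this class covers 123 pairs built from 117 reactions: the median shift of a reaction energy is 4.3 kcal/mol in size, the median change of a difference 0.5 kcal/mol; eight in ten differences change by 0.9 kcal/mol or less; of 60 pairs with a lower member in the gas phase, that member is still the lower in the conductor-like model of acetonitrile in 38, the other one in none, and the call is too close in 22; the pairs counted for the class include this pair.

On a further pair from this class, take the difference as it stands in the gas phase and use that value in the conductor-like model of acetonitrile: eight pairs out of ten stay within 0.9 kcal/mol; in 38 of the 60 ranked pairs the lower member stays the same; single reaction energies are shifted at least twice as much, 4.3 kcal/mol against 0.5 kcal/mol in the median; the accuracy of the continuum model is not what these counts test.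

For this pair the rule is off by 0.2 kcal/mol, a miss within the 0.9 kcal/mol that covers eight pairs in ten; in the gas phase as in the conductor-like model of acetonitrile, the lower reaction energy belongs to the 3-methoxyphenyl member.

How often such an estimate holds was counted on some computed cases of the class; for further cases it may hold less often.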